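Exam question: in the step `COC(=O)[CH:9]=[N+:1]=[N-:7].C[C:5](C1CC1)=[S:8]>>COC(=O)[C@@H:9]1[N:1]=[N:7][C@@:5](C)(C2CC2)[S:8]1`, do the two new ring bonds form in one go, where does the transition state lie, and how high is the climb to it?

The step drawn here, read from left to right, is a 1,3-dipolar cycloaddition of a diazo compound to a thiocarbonyl group.

Partner A is `COC(=O)[CH:9]=[N+:1]=[N-:7]`, which bears N1, N7 and C9, and partner B is `C[C:5](=[S:8])C1CC1`, which bears C5 and S8. Partner A is drawn with a positive charge on N1 and a negative charge on N7; the product is drawn with neither. C9 bears the ester group and one hydrogen, and C5 bears a methyl group and a cyclopropyl group. Reading the drawing across the arrow, C9-S8 forms and N7-C5 forms. C9-N1 drops to a single bond, and S8-C5 drops to a single bond. N1-N7 is drawn double on both sides. C9, N1, N7, C5 and S8 make up the ring of five atoms in the product.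

By bond order is meant the Wiberg bond order in the IAO basis, by charge the IAO charge, at B3LYP-D3(BJ)/def2-SVP. Three things are open. Does one new bond run ahead of the other? Which partner gives electrons? Where between reactant and product does the saddle point lie?

Start with the geometry. The optimised structure has lengths of 2.42 Å for C9-S8 and 2.13 Å for N7-C5 at the transition state. Set against these stand C9-S8 measuring 1.83 Å at the product end of the path and N7-C5 measuring 1.48 Å. In bond order, the saddle point carries C9-S8 with a bond order of 0.36 at the transition state and N7-C5 with a bond order of 0.37. Elsewhere in the ring the same structure shows C9-N1 with a bond order of 1.28, S8-C5 with a bond order of 1.44 and N1-N7 with a bond order of 2.25.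

Now the first question. N7-C5 and C9-S8 are about equally far along at the transition state. Following the whole path, along the path C9-S8 and N7-C5 change together. Along the path the bonds change in one stage.

Next comes the direction of electron flow. Partner A has given up 0.09 e of charge at the transition state, and partner B has taken up 0.09 e of charge at the transition state.

For the position of the saddle point, the measure is progress: the two forming bonds have made 37% of their change in bond order on average at the transition state. The transition state is early.

That leaves the energy. Unless something else is named, an energy here is an electronic energy at ωB97M-V/def2-TZVP on geometries from B3LYP-D3(BJ)/def2-SVP in the gas phase, and a barrier is counted from the complex of the two partners. The calculation gives a barrier of 18.6 kcal/mol in electronic energy above the complex of the two partners at ωB97M-V/def2-TZVP//B3LYP-D3(BJ)/def2-SVP in the gas phase.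

Where does the step end? Between the complex and the product stands a -18.0 kcal/mol reaction energy in electronic energy between the minima at the two ends of the path at ωB97M-V/def2-TZVP//B3LYP-D3(BJ)/def2-SVP in the gas phase.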